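Read the groups straight off the drawing: `[BH3-:2][NH3+:5].C[C:3](c1c(F)c(F)c(F)c(F)c1F)=[O:6]>>[BH2:2][NH2:5].C[C@H:3](c1c(F)c(F)c(F)c(F)c1F)[OH:6]`. The left partner is ammonia borane, `[BH3-:2][NH3+:5]`: B2 is joined to N5, and each of the two atoms carries three hydrogens, with H2 among those on B2 and H5 among those on N5. As drawn, B2 bears the formal minus charge and N5 the formal plus charge. The right partner, `C[C:3](=[O:6])c1c(F)c(F)c(F)c(F)c1F`, is a ketone. C3 carries a methyl group and a six-membered carbon ring, and it has a double bond to O6. Five fluorines stand on that ring, one on every ring carbon apart from the one joined to C3.

Now the right-hand side, `[BH2:2][NH2:5]` and `C[C@@H:3]([OH:6])c1c(F)c(F)c(F)c(F)c1F`. O6 carries the former H5 and C3 carries the former H2, so H5-N5 breaks and B2-H2 breaks, while H5-O6 forms and H2-C3 forms. That makes two bonds broken and two formed. C3-O6 drops to a single bond, and O6 ends up as a hydroxyl group. C3 now has four different groups on it: the methyl group, the fluorinated ring, the hydroxyl group and the former H2. It is drawn with one configuration. B2 and N5 keep their link, each with two hydrogens, and the formal charges are gone. The pairing is worth noting for later: the hydrogen from boron ends on carbon, the hydrogen from nitrogen ends on oxygen. All of this is one step, with one saddle point between the complex of the two partners and the products.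

How high is that saddle point? Energies are electronic, at B3LYP-D3(BJ)/def2-SVP; the barrier is counted from the complex of the two partners; each number in a solvent rests on single points at the gas-phase geometries and is set against the gas phase; 0.5 kcal/mol or less counts as about the same. For the exchange of H5 and H2, the calculation gives a barrier of 12.8 kcal/mol in the gas phase. For acetonitrile, the conductor-like model raises the barrier by 3.2 kcal/mol; SMD raises it by 4.7 kcal/mol. For toluene, the conductor-like model raises the barrier by 1.7 kcal/mol; SMD raises it by 2.1 kcal/mol. Acetonitrile leaves the barrier 1.5 kcal/mol above where toluene leaves it, both in the conductor-like model. By charge is meant the IAO charge. The named atoms are B2, N5, H5 and H2 of ammonia borane and C3 and O6 of the ketone; at them H5-N5 and B2-H2 break, H5-O6 and H2-C3 form, and C3-O6 drops to a single bond. The named atoms bear 0.15 e less charge, whatever its sign, at the transition state than at the reactant end of the path. Of every 100 steps computed alike whose named atoms bear over 0.10 e less charge, signs aside, at the transition state, acetonitrile in the conductor-like model lowers the barrier in 31, leaves it about the same in 36 and raises it in 33: this step is one of the 33 with the higher barrier; in SMD acetonitrile raises this step's barrier.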